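The bonds to be made and broken can be read from the reaction as drawn, `C[BH-:7](C)[N+:6](C1OCCO1)=[C:9](C)C>>C[B:7](C)[N:6](C1OCCO1)[CH:9](C)C`: H7-C9 forms and B7-H7 breaks.

The step drawn here, read from left to right, is a hydride shift from boron to carbon in the Lewis adduct of a borane and an imine. The step starts from the Lewis adduct of the borane and the imine, and the B-N bond stays; the saddle point and the path are computed here for that adduct alone, in the gas phase.

What is the reactant? It is one molecule with formal charges on two neighbouring atoms: B7 carries the negative charge, N6 the positive one, and a single bond joins them.

What sits at the reacting atoms? B7 bears two methyl groups and H7, which gives it four bonds. N6 has three partners: B7, C9 through a double bond, and a carbon of a five-membered ring. That ring carbon stands between the two oxygen atoms of the ring, whose other two members are methylene carbons. C9 bears two methyl groups and no hydrogen.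

What is new in the product? C9-N6 drops to a single bond, and C9 now bears the former H7 beside its two methyl groups. B7 has three bonds, to its two methyl groups and to N6, and neither B7 nor N6 carries a formal charge.

Geometries from B3LYP-D3(BJ)/def2-SVP; on them electronic energies in the gas phase, barriers from the reactant at its lowest located minimum. At B3LYP/def2-SVP this step's barrier is 19.6 kcal/mol, at B3LYP-D3(BJ)/def2-SVP 18.9 kcal/mol: a move by -0.7 kcal/mol. Among the 108 steps of its class computed alike the median move is 0.0 kcal/mol; between -0.5 kcal/mol and +0.6 kcal/mol lie eight of ten: this step lies under the lower end of that span. Little comes from the class's median move, 0.0 kcal/mol, so look to the allowance; take the barrier at B3LYP/def2-SVP of a next step computed alike and add the median of its class; the barrier at B3LYP-D3(BJ)/def2-SVP should lie within 0.6 kcal/mol of that: it held in eight of ten or more of these steps. With no median added, this step's two barriers, 19.6 kcal/mol and 18.9 kcal/mol, are 0.7 kcal/mol apart; the sum with the median, 19.6 kcal/mol, is 0.7 kcal/mol off, outside the allowance. The 108 steps counted include this step.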